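`CCOC(=O)C[C@@:2]1([Cl:7])[N:6]=[N:8]1>>CCOC(=O)C[C:2][Cl:7].[N:6]#[N:8]`

`COC(=O)OC[C@@:2]1([Cl:7])[N:6]=[N:8]1>>COC(=O)OC[C:2][Cl:7].[N:6]#[N:8]`

Each of the two reactions drawn here, read from left to right, is a loss of dinitrogen from a diazirine to a carbene.

One group separates the two reactions: the ethoxycarbonyl member carries an ethoxycarbonyl group, bonded to a methylene carbon through its carbonyl carbon, and the methoxycarbonyloxy member carries a methoxycarbonyloxy group, bonded to a methylene carbon through an oxygen atom. The rest of the drawing is common to both. Each reactant holds a three-membered ring of one carbon and two nitrogen atoms, the nitrogens joined by a double bond. The ring carbon is C2, and the ring nitrogens are N6 and N8. Outside the ring, C2 bears the chlorine atom Cl7 and the methylene carbon. The changed group stands on that methylene carbon: the methylene carbon is next to the reacting atom C2, and the group lies one atom beyond it, not on a reacting atom but on a neighbour of one. In both members C2-N6 and C2-N8 break, and no new bond forms. N6-N8, a double bond in the ring, is a triple bond in the dinitrogen that leaves. The other product of each member is a carbene, with C2 as the carbene carbon, still bearing Cl7 and the methylene carbon.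

No lower barrier is named where the two lie within 1.0 kcal/mol; the numbers compared are electronic energies in the gas phase; both levels use one set of geometries, optimised at B3LYP-D3(BJ)/def2-SVP; a barrier means, for both members, the height above the reactant at its lowest located minimum.

At B3LYP/def2-SVP one finds a barrier of 35.7 kcal/mol for the ethoxycarbonyl member and of 32.3 kcal/mol for the methoxycarbonyloxy member; between the two lies a gap of 3.4 kcal/mol, the methoxycarbonyloxy member being the lower.

The barriers at B3LYP-D3(BJ)/def2-SVP are 34.4 kcal/mol for the ethoxycarbonyl member and 32.0 kcal/mol for the methoxycarbonyloxy member: the two lie 2.4 kcal/mol apart, and the methoxycarbonyloxy member has the lower barrier.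

The barriers move by -1.3 kcal/mol for the ethoxycarbonyl member and by -0.3 kcal/mol for the methoxycarbonyloxy member between B3LYP/def2-SVP and B3LYP-D3(BJ)/def2-SVP; the gap, the methoxycarbonyloxy member's barrier less the ethoxycarbonyl member's, goes from -3.4 kcal/mol to -2.4 kcal/mol: a move of 1.0 kcal/mol.

Taking the counted pairs of the class together, 102 pairs of 78 reactions, barriers move by 0.5 kcal/mol in the median, gaps by 0.4 kcal/mol, each taken without its sign; in eight of ten pairs the gap moves by 0.7 kcal/mol at most; 61 of the pairs have a gap that is called at B3LYP/def2-SVP: at B3LYP-D3(BJ)/def2-SVP the order is kept in 55 of these, turned round in none and too close to call in 6; this pair is one of those counted.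

If a further pair of this class is in question, carry the gap over from B3LYP/def2-SVP to B3LYP-D3(BJ)/def2-SVP unchanged and allow 0.7 kcal/mol, which covers eight cases of ten; against a gap's 0.4 kcal/mol, a barrier's own median move is 0.5 kcal/mol: more, but not twice as much; the 0.7 kcal/mol comes from the spread of the gaps' moves and says nothing of the error of either level.

The gap of this pair moves by 1.0 kcal/mol, which lies beyond the 0.7 kcal/mol that covers eight cases of ten; and the order stands: the lower barrier is the methoxycarbonyloxy member's at B3LYP/def2-SVP and at B3LYP-D3(BJ)/def2-SVP.

How often such an estimate holds was counted on some computed cases of the class; for further cases it may hold less often.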